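Notes to self on the boat path of this allyl vinyl ether rearrangement. The forecaster could see the two drawn structures, the list of bonds that change, the boat shape of the six-atom ring at the saddle point, and the method and medium; it saw nothing that came out of the calculation itself. The starting ether is `CC(C)(C)O/[CH:8]=[CH:1]/[O:5][CH2:6][CH:4]=[CH2:2]` and the aldehyde it turns into is `CC(C)(C)O[C@H:8]([CH2:2][CH:4]=[CH2:6])[CH:1]=[O:5]`.

Reading the drawing: C8-C2 forms and O5-C6 breaks. C1-O5 rises to a double bond, and so does C6-C4. C8-C1 drops to a single bond, as does C4-C2. The tert-butoxy group stands on C8, one end of the new bond.

How the forecast went. The forecaster reasoned from a chair-type barrier for the unsubstituted parent and expected the boat to cost extra on top of it. It thought the eclipsed arrangement of the two fragments would be the source of that penalty. The forecaster expected the oxygen lone pair on C8 to take a bit off the barrier, and it thought the size of the tert-butyl group would give part of that back. For the geometry, the forecaster pictured a long forming carbon-carbon contact, and it expected the carbon-oxygen bond to be stretched but still partly intact. The forecaster judged bond making and bond breaking to be comparably advanced. It reasoned that the energy released on making the carbonyl would not pull the structure toward either end of the path.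

Now what the calculation has, geometry before energy. The optimised saddle point has a C8-C2 distance of 2.54 Å at the transition state, against a C8-C2 distance of 1.54 Å at the product end of the path. The blind forecast of 2.30 Å for C8-C2 at the transition state is 0.24 Å shorter than the calculated value. The ether bond shows an O5-C6 distance of 2.02 Å, starting from an O5-C6 distance of 1.42 Å at the reactant end of the path. On this second length, the blind forecast of 1.95 Å for O5-C6 at the transition state is 0.07 Å shorter than the calculated value and counts as a hit.

Convention for what comes next: by bond order is meant the Wiberg bond order in the IAO basis, by charge the IAO charge, at B3LYP-D3(BJ)/def2-SVP. In those terms C8-C2 stands at 23% of its change in bond order at the transition state, and O5-C6 stands at 62% of its change in bond order. Bond breaking is thus further along than bond making, whereas the forecaster had judged the two comparably advanced. For the pair, on average the two forming and breaking bonds stand at 42% of their change in bond order. Where that puts the saddle point along the path: the blind forecast that the transition state would be central holds: this is a central transition state. The mode that carries the molecule over it has a single imaginary frequency of 339i cm-1.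

Energies, with the bookkeeping stated once: barriers are counted from the minimum at the reactant end of the path; unless something else is named they are given in enthalpy, in the gas phase, at ωB97M-V/def2-TZVP//B3LYP-D3(BJ)/def2-SVP. The whole step comes with a -19.7 kcal/mol reaction energy in enthalpy between the minima at the two ends of the path at ωB97M-V/def2-TZVP//B3LYP-D3(BJ)/def2-SVP in the gas phase. Getting over the boat saddle point takes a barrier in enthalpy above the minimum at the reactant end of the path at ωB97M-V/def2-TZVP//B3LYP-D3(BJ)/def2-SVP in the gas phase that comes to 31.9 kcal/mol. The blind forecast of 32.0 kcal/mol for the barrier in enthalpy above the minimum at the reactant end of the path at ωB97M-V/def2-TZVP//B3LYP-D3(BJ)/def2-SVP in the gas phase lies 0.1 kcal/mol over the calculated value and counts as a hit.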